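The forecaster could see the structures, the bonds that change, the level and the medium; it could see no number of the calculation. The step as drawn is `CC(C)O/[CH:5]=[CH:9]\[CH2:4][O:1][C:2](C(F)(F)F)=[NH:3]>>CC(C)O[C@@H:5]([CH:9]=[CH2:4])[NH:3][C:2](C(F)(F)F)=[O:1]`. As drawn, from left to right, this step is a [3,3]-sigmatropic rearrangement of an allylic imidate to an amide (the Overman type). In the reactant the isopropoxy group stands on C5, and C5 is doubly bonded to C9. C9 is joined to C4, C4 to O1 and O1 to C2, which bears the trifluoromethyl group and is doubly bonded to N3. N3-C5 forms and O1-C4 breaks. C2-O1 rises to a double bond and N3-C2 drops to a single bond, while C4-C9 rises to a double bond and C9-C5 drops to a single bond. The six atoms O1, C2, N3, C5, C9 and C4 make up the ring of reacting atoms.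

The forecaster pictured the imidate carbon as strongly electron-poor under the trifluoromethyl group. It reasoned that this would loosen O1-C4 and make the imidate oxygen a good leaving group. The forecaster reasoned that the isopropoxy group on C5 would act as a strong donor into the alkene. It expected this donor to stabilise positive charge developing at C5 as O1-C4 stretched. The forecaster reasoned that this donation would lower the barrier relative to a plain allylic imidate. It argued that the strong driving force of turning an imidate into an amide would pull the transition state toward the reactant side. The forecaster concluded that the transition state would be early, with O1-C4 stretched only moderately and N3-C5 still long. The forecaster expected a barrier clearly lower than that of an unactivated allyl imidate.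

The calculation locates a saddle point with a single imaginary frequency of 291i cm-1. The path runs in one stage. At this saddle point the six atoms of the ring lie roughly as in the chair form of cyclohexane.

Take the bond that breaks. The path begins with O1-C4 at 1.46 Å at the reactant end of the path and passes through O1-C4 at 2.14 Å at the transition state. The forecast of 1.95 Å for O1-C4 is 0.19 Å shorter than the calculated value. The bond that forms comes next. Its path ends with N3-C5 at 1.47 Å at the product end of the path and runs through N3-C5 at 2.37 Å at the transition state. The forecast of 2.45 Å for N3-C5 is 0.08 Å longer than the calculated value and counts as a hit.

Distances alone leave open how far each bond has gone in electronic terms. Bond orders are Wiberg bond orders in the IAO basis and charges are IAO charges, at B3LYP-D3(BJ)/def2-SVP. For the two bonds named so far, the optimised structure has N3-C5 with a bond order of 0.21 at the transition state and O1-C4 with a bond order of 0.26. On the imidate side of the ring stand C2-O1 with a bond order of 1.44 and N3-C2 with a bond order of 1.54. On the allyl side stand C4-C9 with a bond order of 1.54 and C9-C5 with a bond order of 1.36. Measured against both ends of the path, N3-C5 has made 21% of its change in bond order, and O1-C4 has made 71% of its change in bond order. The two forming and breaking bonds have made 46% of their change in bond order on average. The blind forecast that the transition state would be early does not hold: the saddle point is central.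

The sequence of events is the next matter. At the transition state, N3-C5 is less advanced than O1-C4, and along the path O1-C4 changes before N3-C5. The motion across the saddle point can be read from the imaginary mode: O1-C4 makes up 57% of the stretching of the two forming and breaking bonds in the imaginary mode, and N3-C5 makes up 43% of the stretching of the two forming and breaking bonds in the imaginary mode.

The charges of the two ring heteroatoms open with O1 with a charge of -0.36 e at the reactant end of the path and N3 with a charge of -0.41 e. They continue with O1 with a charge of -0.46 e at the transition state and N3 with a charge of -0.51 e.

What remains is the energy of the step. Unless something else is named, an energy here is an electronic energy at ωB97M-V/def2-TZVP on geometries from B3LYP-D3(BJ)/def2-SVP in the gas phase and a barrier is counted from the reactant at its lowest located minimum. Between the two ends of the path the calculation arrives at a reaction energy that comes to -15.2 kcal/mol between the reactant and the product, each at its lowest located minimum, in electronic energy at ωB97M-V/def2-TZVP//B3LYP-D3(BJ)/def2-SVP in the gas phase. The climb comes out as a barrier of 31.0 kcal/mol above the reactant at its lowest located minimum, in electronic energy at ωB97M-V/def2-TZVP//B3LYP-D3(BJ)/def2-SVP in the gas phase. The blind forecast of 22.0 kcal/mol for the barrier in electronic energy above the reactant at its lowest located minimum at ωB97M-V/def2-TZVP//B3LYP-D3(BJ)/def2-SVP in the gas phase lies 9.0 kcal/mol under the calculated value.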